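What sits at the reacting atoms as drawn in `[H]/[N:7]=[CH:4]/[CH:6]=[C:2](\C)N.C=[CH2:1]>>C=[CH:1][C:2](C)(N)/[CH:6]=[CH:4]\[NH2:7]`? C2 bears a methyl group and an amino group and is doubly bonded to C6; C6 and C4 each bear one hydrogen, and N7, at the end of the chain, bears one hydrogen as well. The steps of one class all share one pattern of changing bonds between the same elements; in this step a carbon-carbon bond forms, a hydrogen-nitrogen bond forms, a carbon-hydrogen bond breaks, a carbon-carbon single bond becomes a double bond, a carbon-carbon double bond becomes a single bond and a carbon-nitrogen double bond becomes a single bond; the members are steps that start from two molecules, taken from a public data set and computed anew. Of a structure only the changing bonds, and which of them have an atom in common, decide on membership; 9 non-hydrogen atoms is the largest member's size.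

Which molecules meet? One is the open chain `[H]/[N:7]=[CH:4]/[CH:6]=[C:2](\C)N`, in which a carbon-nitrogen double bond, N7 to C4, is joined through C4-C6 to the carbon-carbon double bond between C6 and C2. The other is ethene, `C=[CH2:1]`, whose C1 bears H1 and is doubly bonded to a methylene end.

Which bonds change? The new bond C2-C1 forms between the two molecules. H1 passes from carbon to nitrogen: C1-H1 breaks and N7-H1 forms. Along the chain, N7-C4 drops to a single bond, C6-C4 rises to a double bond and C2-C6 drops to a single bond.

Which atoms take part at the saddle point? There C2, C1, H1, N7, C4 and C6 form a ring of six atoms.

What is new in the product `C=[CH:1][C:2](C)(N)/[CH:6]=[CH:4]\[NH2:7]`? C2 now bears a vinyl group, built from C1 and its methylene neighbour, beside the methyl group, the amino group and C6. N7 now bears two hydrogens.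

Gas phase, electronic energies, barriers from the separated molecules; the geometries come from B3LYP-D3(BJ)/def2-SVP. This step's barrier reads 35.6 kcal/mol at B3LYP-D3(BJ)/def2-SVP and 42.1 kcal/mol at ωB97M-V/def2-TZVP, a move by +6.5 kcal/mol. The class's own record, 51 steps computed alike: a median move of +7.4 kcal/mol, eight of ten from +6.2 kcal/mol to +9.9 kcal/mol: this step lies inside that span. Take the barrier at B3LYP-D3(BJ)/def2-SVP of a next step computed alike and add the median of its class; the barrier at ωB97M-V/def2-TZVP should lie within 2.5 kcal/mol of that: it held in eight of ten or more of these steps. If nothing is added, this step's barrier at B3LYP-D3(BJ)/def2-SVP is 6.5 kcal/mol off the one at ωB97M-V/def2-TZVP; with the median added the sum reads 43.0 kcal/mol and misses by 0.9 kcal/mol: within the allowance. The 51 steps counted include this step.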